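`C=CC[N+:9](=[CH2:4])[O-:2].O=C[CH:6]=[CH2:7]`

Two bonds have to be made here: C4-C7 forms and O2-C6 forms. No bond is broken outright. The two molecules are `C=CC[N+:9](=[CH2:4])[O-:2]` and `O=C[CH:6]=[CH2:7]`. In the one, C4 is a methylene end doubly bonded to N9, and N9 carries O2, with a plus charge drawn on nitrogen and a minus charge on oxygen. In the other, C7 is the methylene end of the alkene and C6 bears the aldehyde group. C4-N9 drops to a single bond, and C7-C6 drops to a single bond as well. The product `C=CC[N:9]1[CH2:4][CH2:7][C@H:6](C=O)[O:2]1` is a saturated ring of five atoms, with the aldehyde group on the carbon next to oxygen and the allyl group still on nitrogen. At the saddle point the reacting atoms form a ring of five atoms, and the approach is the exo one with the aldehyde partner s-cis.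

How high is the climb to that saddle point? And from where is it counted, when two molecules first have to find each other? Does the number stay put when the same geometries are given to another method, or when a solvent model is put around them?

To fix the terms, energies are given in electronic energy at ωB97M-V/def2-TZVP//B3LYP-D3(BJ)/def2-SVP in the gas phase, unless something else is named, and a barrier is counted from the separated molecules. On those terms the calculation gives a barrier in electronic energy above the separated molecules at ωB97M-V/def2-TZVP//B3LYP-D3(BJ)/def2-SVP in the gas phase that comes to 7.3 kcal/mol.

Now the starting point of the count. There is a second place to count from. The same saddle point then shows a barrier in electronic energy above the complex of the two partners at ωB97M-V/def2-TZVP//B3LYP-D3(BJ)/def2-SVP in the gas phase that comes to 12.8 kcal/mol. How far apart do the two starting points lie? In the calculation, counted from the complex of the two partners the barrier in electronic energy at B3LYP-D3(BJ)/def2-SVP in the gas phase is 7.9 kcal/mol higher than counted from the separated molecules. The depth of the complex is no sharp number here: in a double-zeta basis close partners borrow each other's basis functions, and that lowers both the complex and the transition state by a few kcal/mol against the separated molecules.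

Next the method. Nothing about the structures is altered, only the energy evaluation on them: on the geometries optimised at B3LYP-D3(BJ)/def2-SVP, the saddle point's and those of the minima on both sides, the barrier in electronic energy above the separated molecules in the gas phase comes to 0.7 kcal/mol at B3LYP-D3(BJ)/def2-SVP, 7.3 kcal/mol at B3LYP/6-31G(d), 5.7 kcal/mol at M06-2X/6-311+G(d,p), -1.3 kcal/mol at PBE0-D3(BJ)/def2-SVP and 7.3 kcal/mol at ωB97M-V/def2-TZVP. Each of these can be set beside the geometry's own method. To begin, in electronic energy in the gas phase, the change from B3LYP-D3(BJ)/def2-SVP to B3LYP/6-31G(d)//B3LYP-D3(BJ)/def2-SVP raises the barrier, counted from the separated molecules, by 6.6 kcal/mol. Likewise, in electronic energy in the gas phase, the change from B3LYP-D3(BJ)/def2-SVP to M06-2X/6-311+G(d,p)//B3LYP-D3(BJ)/def2-SVP raises the barrier, counted from the separated molecules, by 5.0 kcal/mol. As for the remaining one, in electronic energy in the gas phase, the change from B3LYP-D3(BJ)/def2-SVP to PBE0-D3(BJ)/def2-SVP//B3LYP-D3(BJ)/def2-SVP lowers the barrier, counted from the separated molecules, by 1.9 kcal/mol.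

That leaves the surroundings. What does a model of them do to the climb? As computed, going from the gas phase to a conductor-like polarizable continuum model of acetonitrile at B3LYP-D3(BJ)/def2-SVP, in electronic energy, raises the barrier, counted from the separated molecules, by 2.3 kcal/mol. Next, going from the gas phase to the SMD (solvation model based on density) continuum model of acetonitrile at B3LYP-D3(BJ)/def2-SVP, in electronic energy, raises the barrier, counted from the separated molecules, by 1.3 kcal/mol. Then, going from the gas phase to a conductor-like polarizable continuum model of toluene at B3LYP-D3(BJ)/def2-SVP, in electronic energy, raises the barrier, counted from the separated molecules, by 1.2 kcal/mol. Finally, going from the gas phase to the SMD (solvation model based on density) continuum model of toluene at B3LYP-D3(BJ)/def2-SVP, in electronic energy, moves the barrier, counted from the separated molecules, by 0.8 kcal/mol, which counts as about the same.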